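`N#CCC1(CC#N)C[C:8]([C:10](=[O:1])[O-:9])([N+:7](=[O:2])[O-:6])C1`

Today's case turns on one bond that has to break, C10-C8, and no new bond is drawn between atoms that were apart. Here is the reaction as drawn, with labels on the atoms that take part: `N#CCC1(CC#N)C[C:8]([C:10](=[O:1])[O-:9])([N+:7](=[O:2])[O-:6])C1>>N#CCC1(CC#N)C[C:8](=[N+:7]([O-:2])[O-:6])C1.[C:10](=[O:1])=[O:9]`. As drawn, from left to right, this step is a loss of carbon dioxide from a nitroacetate anion.

Let us read the left side together. You see a four-membered carbon ring. One ring carbon carries two side chains, and each of those ends in a cyano group. Neither side chain is touched in the drawing. The ring carbon across from it is C8, and C8 holds two groups: the carboxylate with C10, O1 and O9, and the nitro group with N7, O2 and O6. As drawn, O9 carries a negative charge, N7 a positive one and O6 a negative one.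

Now the right side. C10 has left with O1 and O9 as carbon dioxide, and C8 stays in the ring with N7 on it. Compare the two sides and you can list what the drawing demands. C10-C8 breaks. O9-C10 rises to a double bond. C8-N7 rises to a double bond. N7-O2 drops to a single bond. O2 now bears a negative charge, next to the one on O6, and N7 keeps its positive charge. Count the charges on each side and you get a net charge of minus one on both.

Energies do not stand in the drawing; for those we turn to the calculation. The setting, unless another is named: electronic energy, B3LYP-D3(BJ)/ma-def2-SVP (with p functions on hydrogen), a conductor-like polarizable continuum model of water, with a barrier measured from the minimum at the reactant end of the path; the geometries were optimised in that medium too. Bond orders are Wiberg bond orders in the IAO basis and charges are IAO charges. The path has a single stage.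

Keep your eye on C10-C8 now, the bond drawn as breaking. Where along the stretch does it reach the midpoint of its change? C10-C8 is half changed at 48% of the stretch of the path in which the bonds change. Look next at the atoms C10 and C8. 49% of the way along the stretch of the path in which the bonds change, the electronic energy at B3LYP-D3(BJ)/ma-def2-SVP (with p functions on hydrogen) in a conductor-like polarizable continuum model of water lies 13.8 kcal/mol above the minimum at the reactant end of the path; C10-C8 measures 2.08 Å (bond order 0.41).

Where does the transition state lie? 70% of the stretch of the path in which the bonds change lies before the transition state. How high does it stand? The calculation gives a barrier of 15.7 kcal/mol in electronic energy above the minimum at the reactant end of the path at B3LYP-D3(BJ)/ma-def2-SVP (with p functions on hydrogen) in a conductor-like polarizable continuum model of water. Beside it stands a barrier of 19.8 kcal/mol in electronic energy above the minimum at the reactant end of the path at ωB97M-V/def2-TZVP//B3LYP-D3(BJ)/ma-def2-SVP (with p functions on hydrogen) in a conductor-like polarizable continuum model of water. And how far has C10-C8 changed at that saddle point? At the transition state the breaking bond stands at 77% of its change in bond order; under 40% counts as early and over 60% as late, so it is late; the per cent of the stretch measures something else, the place on the way.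

Look once more at C10 and C8. 98% of the way along the stretch of the path in which the bonds change, the electronic energy at B3LYP-D3(BJ)/ma-def2-SVP (with p functions on hydrogen) in a conductor-like polarizable continuum model of water lies 13.9 kcal/mol above the minimum at the reactant end of the path; C10-C8 measures 2.60 Å (bond order 0.05). The path goes on beyond the point at 98% of that stretch: the energy there is still 2.4 kcal/mol above the minimum at the product end of the path. The step carries a reaction energy of 11.5 kcal/mol in electronic energy between the minima at the two ends of the path at B3LYP-D3(BJ)/ma-def2-SVP (with p functions on hydrogen) in a conductor-like polarizable continuum model of water.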